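Which of the two hydrogen-shift paths open to `[CH2:5]=[CH:6]/[CH:4]=[CH:7]\[C@@H:2](C)c1ccccc1Cl` has the lower barrier, and what separates their transition states?

Begin with the structures as drawn. The carbon C2 carries four groups: a methyl group, an ortho-chlorophenyl ring, the hydrogen H2 and the vinylic carbon C7. From C7 a chain runs on: C7 is double-bonded to C4, C4 is joined by a single bond to C6, and C6 is double-bonded to the methylene end C5. C7, C4 and C6 each hold one hydrogen, and C5 holds two. The labelled reactant is `C[C@@H:2](c1ccccc1Cl)/[CH:7]=[CH:4]\[CH:6]=[CH2:5]`, with H2 on C2 and C5 at the other end of the diene.

Both paths make and break the same bonds: H2-C5 forms, H2-C2 breaks, C2-C7 rises to a double bond, C4-C6 rises to a double bond, C7-C4 drops to a single bond and C6-C5 drops to a single bond. The fork lies in the geometry of the product. The ZZ-alkenes path ends at `[CH3:5]/[CH:6]=[CH:4]\[CH:7]=[C:2](\C)c1ccccc1Cl`, and the EZ-alkenes path ends at `[CH3:5]/[CH:6]=[CH:4]\[CH:7]=[C:2](/C)c1ccccc1Cl`. The two products have the same atoms and the same connections. They differ at the new double bond between C2 and C7: in the ZZ-alkenes product the chlorophenyl ring stands cis to C4 and the methyl group trans, and in the EZ-alkenes product the methyl group stands cis to C4 and the ring trans.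

From the structures one would expect C2 to become planar on the way to the transition state. One of its two groups would then have to point into the hydrogen-transfer ring, and that group would end up cis to C4. The forecaster reasoned that this inward group would be pressed against the curling diene chain and, mistakenly, against the hydrogen on C4, which in such a cyclic transition state points outward, away from that group. It reasoned that the smaller group should take that inward place. On the ZZ-alkenes path the ring would have to sit inward, and on the EZ-alkenes path the methyl group would. The forecaster judged that the ortho-chlorinated ring would be much larger than a methyl group. Its chlorine should force it to twist, and the inward position should cost the ring any residual conjugation with the forming double bond. Outside the ring it could twist freely, and it could still overlap in part with the developing alkene. The forecaster reasoned that electronic effects would cancel, since the migrating hydrogen and the end C5 would be the same on both paths. The forecaster expected that the EZ-alkenes path would have the lower barrier.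

Now the barriers. Barriers are counted from the reactant at its lowest located minimum; unless something else is named they are given in electronic energy, in the gas phase, at ωB97M-V/def2-TZVP//B3LYP-D3(BJ)/def2-SVP. The blind forecast that the EZ-alkenes path would have the lower barrier does not hold: the barrier in electronic energy above the reactant at its lowest located minimum at ωB97M-V/def2-TZVP//B3LYP-D3(BJ)/def2-SVP in the gas phase on the ZZ-alkenes path, 38.5 kcal/mol, and that on the EZ-alkenes path, 38.9 kcal/mol, are about the same.

For the gap itself, the barrier in electronic energy above the reactant at its lowest located minimum at ωB97M-V/def2-TZVP//B3LYP-D3(BJ)/def2-SVP in the gas phase of the EZ-alkenes path and that of the ZZ-alkenes path lie 0.4 kcal/mol apart, which counts as about the same. The ZZ-alkenes path and the EZ-alkenes path lie too close to name a winner.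

Next come the transition states themselves. Charges are IAO charges and bond orders are Wiberg bond orders in the IAO basis, at B3LYP-D3(BJ)/def2-SVP. Where on the path do the two saddle points stand? The transition state is central in both paths. For the hydrogen in transit, H2-C2 and H2-C5 are about equally far along at the ZZ-alkenes transition state. H2-C2 and H2-C5 are about equally far along at the EZ-alkenes transition state. Comparing the two saddle points atom by atom, the two paths are about the same in the share of its change in bond order that H2-C5 has made, the share of its change in bond order that H2-C2 has made, the charge on H2, the charge on C2 and the charge on C5, all at the transition state.

Between reactant and product, the reaction energy in electronic energy between the separate, relaxed molecules of the two sides at ωB97M-V/def2-TZVP//B3LYP-D3(BJ)/def2-SVP in the gas phase on the ZZ-alkenes path, -4.7 kcal/mol, is lower than that on the EZ-alkenes path, -3.4 kcal/mol. Finally, the barrier in electronic energy above the reactant at its lowest located minimum at B3LYP-D3(BJ)/def2-SVP in the gas phase on the ZZ-alkenes path, 33.9 kcal/mol, and that on the EZ-alkenes path, 34.9 kcal/mol, are about the same.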